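The bonds I have to make in `C1C[N+:4]([O-:6])=[CH:1]C1.CCN(C)[C:3]#[N:5]>>CCN(C)[C:3]1=[N:5][C@H:1]2CCC[N:4]2[O:6]1` are C1-N5 and O6-C3, and nothing is drawn as breaking outright. On the left, C1 and N4 are joined by a double bond inside a five-membered ring, and O6 is bonded to N4 and carries the negative charge. In the other reactant, C3 is triple-bonded to N5 and also carries an amino nitrogen with a methyl and an ethyl group on it. Going across the arrow, C1-N4 drops to a single bond and N5-C3 drops to a double bond. The new ring in the drawn product holds C1, N5, C3, O6 and N4, which makes five atoms, and it shares C1-N4 with the old ring. That much I can read from the drawing; the energies I cannot.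

The step drawn here, read from left to right, is a 1,3-dipolar cycloaddition of a nitrone to a cyano group.

The saddle point, where the reacting atoms form a ring of five atoms, and the minima on both sides were optimised at B3LYP-D3(BJ)/def2-SVP. Two things are open. How high is the barrier at the level of those geometries? And how far does that number differ when other levels are applied to those very structures? Each barrier below belongs to the level named with it, and that is how I note it down in my own book.

Unless something else is named, an energy here is an electronic energy at B3LYP-D3(BJ)/def2-SVP in the gas phase and a barrier is counted from the separated molecules. The calculation comes to a barrier that comes to 3.8 kcal/mol above the separated molecules, in electronic energy at B3LYP-D3(BJ)/def2-SVP in the gas phase. For the whole step, the result is a reaction energy of -36.2 kcal/mol between the separate, relaxed molecules of the two sides, in electronic energy at B3LYP-D3(BJ)/def2-SVP in the gas phase.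

Now the same structures are taken up again, with the geometries left as they are. As single points, those structures give a barrier that comes to 4.2 kcal/mol above the separated molecules, in electronic energy at B3LYP-D3(BJ)/6-31G(d)//B3LYP-D3(BJ)/def2-SVP in the gas phase. For the whole step they give a reaction energy of -36.2 kcal/mol between the separate, relaxed molecules of the two sides, in electronic energy at B3LYP-D3(BJ)/6-31G(d)//B3LYP-D3(BJ)/def2-SVP in the gas phase. In electronic energy in the gas phase, the change from B3LYP-D3(BJ)/def2-SVP to B3LYP-D3(BJ)/6-31G(d)//B3LYP-D3(BJ)/def2-SVP moves the barrier, counted from the separated molecules, by 0.4 kcal/mol: the two values count as about the same.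

One further pass over those same structures remains. Here the calculation arrives at a barrier that comes to 7.3 kcal/mol above the separated molecules, in electronic energy at ωB97M-V/def2-TZVP//B3LYP-D3(BJ)/def2-SVP in the gas phase. For the whole step the figure is a reaction energy of -37.7 kcal/mol between the separate, relaxed molecules of the two sides, in electronic energy at ωB97M-V/def2-TZVP//B3LYP-D3(BJ)/def2-SVP in the gas phase. In electronic energy in the gas phase, the change from B3LYP-D3(BJ)/def2-SVP to ωB97M-V/def2-TZVP//B3LYP-D3(BJ)/def2-SVP raises the barrier, counted from the separated molecules, by 3.5 kcal/mol.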